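`C=C/[CH:4]=[N+:7](/C)[CH2-:8].c1cc(C[C:1]#[CH:3])co1`

Bonds to make: C4-C3 and C8-C1, in `C=C/[CH:4]=[N+:7](/C)[CH2-:8].c1cc(C[C:1]#[CH:3])co1>>C=C[C@H:4]1[N:7](C)[CH2:8][C:1](Cc2ccoc2)=[CH:3]1`. No bond is drawn as breaking outright. The step drawn here, read from left to right, is a 1,3-dipolar cycloaddition of an azomethine ylide to an alkyne.

Reading the left side, `C=C/[CH:4]=[N+:7](\[CH2-:8])C` has C4 carrying the vinyl group and double-bonded to N7, which holds the formal plus charge and a methyl group, and C8 is the methylene end with the formal minus charge. In `[CH:3]#[C:1]Cc1ccoc1`, C1 and C3 are the two alkyne carbons: C3 is the terminal one and bears its hydrogen, C1 bears the methylene link to the furan ring. So C4-C3 ties the vinyl-bearing carbon to the terminal alkyne carbon, and C8-C1 ties the methylene end to the inner alkyne carbon. The furan ring is drawn alike on both sides.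

In `C=C[C@@H:4]1[CH:3]=[C:1](Cc2ccoc2)[CH2:8][N:7]1C`, C4, N7, C8, C1 and C3 make a five-membered ring. C4-N7 drops to a single bond, N7 is neutral as drawn, and C1 and C3 stay joined by a double bond. C4 still carries the vinyl group and has become a stereocentre. The new ring carries the furan-bearing methylene on C1, and the hydrogen stays on C3. N7 keeps its methyl group, and C8 is a ring methylene bonded to N7 and C1.

Open for now: where the transition state lies, how high the climb is, and how far the two forming bonds have come there.

Conventions for later me: unless the sentence names something else, read every energy as electronic energy at B3LYP-D3(BJ)/def2-SVP in the gas phase and every barrier as measured from the complex of the two partners. Also, by bond order is meant the Wiberg bond order in the IAO basis, by charge the IAO charge.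

Watch C4-C3 and C8-C1 along the path: 3% into the stretch of the path in which the bonds change, the electronic energy at B3LYP-D3(BJ)/def2-SVP in the gas phase stands at 3.8 kcal/mol above the complex of the two partners; C4-C3 is 2.77 Å long (bond order 0.06), C8-C1 is 2.69 Å long (0.08).

Where does the transition state lie? The transition state is reached at 28% of the stretch of the path in which the bonds change.

How high is that climb? The climb comes out as a barrier that comes to 6.9 kcal/mol above the complex of the two partners, in electronic energy at B3LYP-D3(BJ)/def2-SVP in the gas phase. Beside it stands a barrier that comes to 7.5 kcal/mol above the complex of the two partners, in electronic energy at ωB97M-V/def2-TZVP//B3LYP-D3(BJ)/def2-SVP in the gas phase.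

How far have the two forming bonds, C4-C3 and C8-C1, come at the transition state? At the transition state the two forming bonds stand, on average, at 22% of their change in bond order; under 40% counts as early and over 60% as late, so it is early; the per cent of the stretch measures something else, the place on the way. Along the path the bonds change in one stage.

Now C4-C3 and C8-C1 again: 98% into the stretch of the path in which the bonds change, the electronic energy at B3LYP-D3(BJ)/def2-SVP in the gas phase stands at 55.9 kcal/mol below the complex of the two partners; C4-C3 is 1.67 Å long (bond order 0.92), C8-C1 is 1.54 Å long (0.97).

From the point at 98% of that stretch the energy has 14.5 kcal/mol yet to fall to the minimum at the product end of the path. The step has a -70.4 kcal/mol reaction energy between the minima at the two ends of the path, in electronic energy at B3LYP-D3(BJ)/def2-SVP in the gas phase.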